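What sits at the reacting atoms can be read straight off the drawing: `COC(=O)[C:5]1=[CH:4][C@H:6]2C[C@@](C)(OC)[C@@H:8]1[O:1][C:7]2=O>>COC(=O)[C:5]1=[CH:8][C@](C)(OC)C[CH:6]=[CH:4]1.O=[C:7]=[O:1]`. The step drawn here, read from left to right, is a retro-Diels-Alder loss of carbon dioxide from the bicyclic adduct of a 2-pyrone and an alkene.

C5 carries a methyl ester group and is double-bonded to C4, which bears one hydrogen. C6 and C8 are the two bridgeheads of the bicycle, each with one hydrogen. C6 has a methylene carbon as its neighbour in the carbocycle, and C8 has a carbon bearing a methyl group and a methoxy group. Those two carbons are bonded to each other, and the carbocycle is six-membered. O1 on C8 and C7 on C6 make up a two-atom lactone bridge across that ring, and C7 also bears a carbonyl oxygen.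

Two bonds break, C6-C7 and C8-O1, and both of them tie the bridge to the carbocycle. O1-C7 rises to a double bond, which with the carbonyl group of C7 makes up carbon dioxide. C6-C4 rises to a double bond. C5-C8 rises to a double bond as well, and this one sits at the ester-bearing carbon. C4-C5 drops to a single bond. The other product is a cyclohexadiene, and its two ring double bonds are linked through C4-C5.

A solvent model enters by single points alone, on the geometries optimised in the gas phase; one level serves throughout, B3LYP-D3(BJ)/def2-SVP, and the energies are electronic; as its zero a barrier has the reactant at its lowest located minimum. This step has a barrier of 34.3 kcal/mol in the gas phase and one of 34.1 kcal/mol in a conductor-like polarizable continuum model of toluene; that makes a shift of -0.2 kcal/mol. In the class as counted, 400 steps, eight of ten shifts lie from -1.2 kcal/mol to -0.3 kcal/mol, around a median of -0.9 kcal/mol; this step belongs to those counted and lies above that span. Where a further step of this class comes in, its barrier in the gas phase less 0.9 kcal/mol stands for the one in the conductor-like model of toluene, the margin being 0.6 kcal/mol, the span's greatest distance from the median; such a margin leaves the continuum model's own error aside; with 0.6 kcal/mol of margin on 0.9 kcal/mol, eight cases of ten share the sign of the shift, while its size runs from -1.2 kcal/mol to -0.3 kcal/mol. Worked through for this step, 34.3 kcal/mol less 0.9 kcal/mol equals 33.4 kcal/mol, beside 34.1 kcal/mol computed in the conductor-like model of toluene; the two lie 0.7 kcal/mol apart, outside the margin; the barrier in the gas phase, left as it is, lies 0.2 kcal/mol from the value computed in the conductor-like model of toluene: nearer than the rule's estimate.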